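Start with the drawing in front of you: `C[C:6](=[CH2:3])[C:8](c1ccc(Cl)cc1)=[N+:9]=[N-:2]>>C[C:6]1=[C:8](c2ccc(Cl)cc2)[N:9]=[N:2][CH2:3]1`. Look at C8 first. It carries a chlorophenyl ring and the diazo unit, N9 and then N2 at its end. Next door, C6 carries a methyl group and the methylene end C3. What has to change? N2-C3 forms. C6-C8 rises to a double bond, and C3-C6 and C8-N9 each drop to a single bond. The ring in the product has five members. As drawn, from left to right, this step is a 1,5-electrocyclisation of a vinyldiazo compound to a 3H-pyrazole.

How high is the barrier, and which number do you quote for it? You need a reference: the setting, unless another is named: electronic energy, ωB97M-V/def2-TZVP//B3LYP-D3(BJ)/def2-SVP, the gas phase, with a barrier measured from the reactant at its lowest located minimum. In the calculation, the saddle point stands at a barrier that comes to 24.8 kcal/mol above the reactant at its lowest located minimum, in electronic energy at ωB97M-V/def2-TZVP//B3LYP-D3(BJ)/def2-SVP in the gas phase.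

Now walk through the kinds of energy. Zero-point energy is the vibrational energy that a molecule retains even at absolute zero. Include that term and you get a barrier that comes to 24.0 kcal/mol above the reactant at its lowest located minimum, in electronic energy with zero-point energy at ωB97M-V/def2-TZVP//B3LYP-D3(BJ)/def2-SVP in the gas phase. The next entry on your list is a barrier that comes to 23.4 kcal/mol above the reactant at its lowest located minimum, in enthalpy at ωB97M-V/def2-TZVP//B3LYP-D3(BJ)/def2-SVP in the gas phase. On the geometry's own level, going from electronic energy to enthalpy at B3LYP-D3(BJ)/def2-SVP in the gas phase lowers the barrier, counted from the reactant at its lowest located minimum, by 1.4 kcal/mol. Then comes a barrier that comes to 25.0 kcal/mol above the reactant at its lowest located minimum, in free energy (harmonic, 1 atm) at ωB97M-V/def2-TZVP//B3LYP-D3(BJ)/def2-SVP in the gas phase. What about the standard state? Change it and you have a barrier that comes to 25.0 kcal/mol above the reactant at its lowest located minimum, in free energy (harmonic, 1 M) at ωB97M-V/def2-TZVP//B3LYP-D3(BJ)/def2-SVP in the gas phase. And the low modes? Treat them differently and you reach a barrier that comes to 24.7 kcal/mol above the reactant at its lowest located minimum, in free energy (low modes after Grimme, 1 atm) at ωB97M-V/def2-TZVP//B3LYP-D3(BJ)/def2-SVP in the gas phase. Change the standard state once more and you arrive at a barrier that comes to 24.7 kcal/mol above the reactant at its lowest located minimum, in free energy (low modes after Grimme, 1 M) at ωB97M-V/def2-TZVP//B3LYP-D3(BJ)/def2-SVP in the gas phase.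

Next, keep the geometries and change the method. The barrier in electronic energy above the reactant at its lowest located minimum in the gas phase, always with the saddle point and the minima on both sides as optimised at B3LYP-D3(BJ)/def2-SVP, comes to 23.8 kcal/mol at B3LYP-D3(BJ)/def2-SVP, 22.7 kcal/mol at B3LYP/6-31G(d), 26.1 kcal/mol at ωB97X-D/def2-TZVP and 24.8 kcal/mol at ωB97M-V/def2-TZVP. What does one such step look like as a shift? Going from B3LYP-D3(BJ)/def2-SVP to ωB97X-D/def2-TZVP//B3LYP-D3(BJ)/def2-SVP, in electronic energy in the gas phase, raises the barrier, counted from the reactant at its lowest located minimum, by 2.3 kcal/mol.

And the medium? Two solvents and two continuum models give you four entries. The barrier, counted from the reactant at its lowest located minimum, moves by 0.4 kcal/mol on the way from the gas phase into a conductor-like polarizable continuum model of toluene, at B3LYP-D3(BJ)/def2-SVP, in electronic energy: the two values count as about the same. Then the barrier, counted from the reactant at its lowest located minimum, moves by 0.7 kcal/mol on the way from the gas phase into the SMD (solvation model based on density) continuum model of toluene, at B3LYP-D3(BJ)/def2-SVP, in electronic energy: the two values count as about the same. Then the barrier, counted from the reactant at its lowest located minimum, moves by 0.8 kcal/mol on the way from the gas phase into a conductor-like polarizable continuum model of acetonitrile, at B3LYP-D3(BJ)/def2-SVP, in electronic energy: the two values count as about the same. Then the barrier, counted from the reactant at its lowest located minimum, falls by 1.3 kcal/mol on the way from the gas phase into the SMD (solvation model based on density) continuum model of acetonitrile, at B3LYP-D3(BJ)/def2-SVP, in electronic energy.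

Where does the step lead? The calculation finds a reaction energy of -12.2 kcal/mol between the minima at the two ends of the path, in electronic energy at B3LYP-D3(BJ)/def2-SVP in the gas phase. The step has a reaction energy of -17.7 kcal/mol between the minima at the two ends of the path, in electronic energy at ωB97M-V/def2-TZVP//B3LYP-D3(BJ)/def2-SVP in the gas phase.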